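Start with the groups on the reacting atoms in `CC(=O)[N-:2][N+:7](C)=[CH2:8].NC(=O)[CH:9]=[CH2:1]>>CC(=O)[N:2]1[N:7](C)[CH2:8][CH2:1][C@@H:9]1C(N)=O`. The step drawn here, read from left to right, is a 1,3-dipolar cycloaddition of an azomethine imine to an alkene. What sits on the three-atom unit of the first species? N2 carries the formal negative charge and an acetyl group. Its neighbour N7 carries the formal positive charge and a methyl group, and a double bond joins N7 to C8, a methylene end. And the alkene? C1 is its unsubstituted methylene end, while C9 bears one hydrogen and the carbamoyl group. Which bonds have to change? Two bonds form: C8-C1 links the two methylene ends, and N2-C9 links the negatively charged nitrogen to the carbon that bears the carbamoyl group. C8-N7 drops to a single bond, and C1-C9 drops to a single bond. What is new in the product? You now have a five-membered ring of N2, N7, C8, C1 and C9 with no formal charges, in which C8 and C1 are neighbouring methylene groups. C9 now bears the ring nitrogen N2, and the drawing gives it a defined configuration. What shape does the transition state take? It is exo, and s-cis at the carbonyl group on C9. Measured from the separated molecules, the two barriers share one level, B3LYP-D3(BJ)/def2-SVP, which also gave geometries and harmonic frequencies; each gas counts as ideal, 1 atm, 298.15 K; in this class two molecules meet at the saddle point. The Gibbs free energy of activation is the electronic barrier plus the changes in zero-point energy and thermal enthalpy, plus the entropy term, which is minus the temperature times the change in entropy. A correction of +15.8 kcal/mol leads from this step's barrier of 2.1 kcal/mol in electronic energy to 17.9 kcal/mol in free energy. At the saddle point the two partners travel and tumble as one body; the free motion that is lost shows in the entropy term, +14.7 kcal/mol by itself. Four in five of 101 counted steps of the class show a correction from +13.8 kcal/mol to +15.4 kcal/mol, median +14.6 kcal/mol; this step's correction lies over that range. An estimate for a further step of the class: its electronic barrier and 14.6 kcal/mol on top, give or take 0.8 kcal/mol; at least four counted steps in five bear that out. For this step the sum is 16.7 kcal/mol, the computed barrier 17.9 kcal/mol: a gap of 1.2 kcal/mol, outside the margin.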